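Which bonds have to be made and broken in `C[Si](C)(C)C[C:9]1=[N:1][C@H:3](C)[CH2:6]1>>C[Si](C)(C)C[C:9](=[CH2:6])/[N:1]=[CH:3]/C`? C6-C3 breaks, C6-C9 rises to a double bond, N1-C3 rises to a double bond, and C9-N1 drops to a single bond. As drawn, from left to right, this step is a four-electron ring opening of a 1-azetine.

What are you looking at on the left? A ring of four atoms, and you can walk round it: N1, C3, C6, C9 and back to N1. The one double bond of that ring lies between C9 and N1, and the other three ring bonds are single. C3 and C9 stand across the ring from each other, as do N1 and C6.

Now take the atoms one at a time. What does C9 carry outside the ring? A trimethylsilylmethyl group: a methylene carbon bearing a silicon atom with its three methyl groups. C9 has no hydrogen. C3 carries a methyl group and one hydrogen, and it is a stereocentre, drawn with one definite configuration. C6 is a ring methylene with two hydrogens and no other substituent. N1 bears nothing outside the ring. Does any hydrogen change its place? Compare the two sides and you will see that none does.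

And what is new on the right? An open chain with two double bonds on either side of N1. C6 is now a terminal methylene on C9, and C3 is now a carbon with one hydrogen, its methyl group drawn trans to C9 across N1-C3. The stereocentre is gone.

Barriers from the reactant at its lowest located minimum, in electronic energy, in the gas phase, on geometries optimised at B3LYP-D3(BJ)/def2-SVP.

32.1 kcal/mol at B3LYP/def2-SVP, 32.4 kcal/mol at B3LYP-D3(BJ)/def2-SVP: this step's barrier moves by +0.3 kcal/mol between the two.

The 328 steps of its class computed alike show -0.3 kcal/mol in the median for that change, eight of ten between -1.3 kcal/mol and +0.3 kcal/mol: this step lies at the upper edge of that span.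

A small median move, -0.3 kcal/mol: on a next step of this class computed alike allow for 1.0 kcal/mol around the barrier at B3LYP/def2-SVP with the median added: so near the sum came to the barrier at B3LYP-D3(BJ)/def2-SVP in eight of ten or more of these steps.

On this step itself 32.1 kcal/mol with the median added gives 31.8 kcal/mol, 0.6 kcal/mol from the 32.4 kcal/mol at B3LYP-D3(BJ)/def2-SVP: within that allowance.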